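Notes on one step. The forecaster saw only the structures, the bonds that change, the level, the medium and the question asked. No number of the calculation reached it.

Here is the step as drawn: `CC/[CH:4]=[N+:3](\C)[CH2-:1].CS[C:8]#[C:2]C>>CC[C@@H:4]1[N:3](C)[CH2:1][C:2](C)=[C:8]1SC`.

As drawn, from left to right, this step is a 1,3-dipolar cycloaddition of an azomethine ylide to an alkyne.

Partner A is `[CH2-:1]/[N+:3](C)=[CH:4]/CC`, which bears C1, N3 and C4, and partner B is `C[C:2]#[C:8]SC`, which bears C2 and C8.

Start with partner A. C1 is a bare methylene end with a formal minus charge, and it is joined to N3. N3 bears a formal plus charge and a methyl group, and it is double-bonded to C4. C4 bears one hydrogen and an ethyl group. Now partner B. C2 bears a methyl group, C8 bears a thiomethyl group, and a triple bond joins the two carbons. Across the arrow, two bonds form, C1-C2 and C4-C8, and a five-membered ring of C1, C2, C8, C4 and N3 closes. C4-N3 drops to a single bond. C8-C2 is drawn as a double bond in the product, with the methyl and thiomethyl groups still on it. N3 is drawn neutral in the product, with three single bonds in all.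

Now the forecaster's reasoning. The forecaster reasoned that an ylide without electron-withdrawing groups would have a high occupied frontier orbital and would act as a strong nucleophilic dipole. The forecaster judged the alkyne to be only modestly activated. It reasoned that C1, the more exposed and more electron-rich end, would attack C2, and that sulfur would stabilize the charge building on C8. The ethyl group on C4 should resist the approach of C4 to C8, and the thiomethyl group on C8 should add to that resistance. The forecaster expected C1-C2 to be the shorter forming bond at the transition state, with C4-C8 the longer one. The forecaster argued that two strong new bonds would more than pay for the alkyne's pi bond and the delocalized ylide. It concluded that the step should release a great deal of energy and that the transition state should be early, with long forming bonds. The forecaster argued that a real barrier should remain because the alkyne would offer no true acceptor.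

Now the calculation.

Here the level is ωB97M-V/def2-TZVP//B3LYP-D3(BJ)/def2-SVP in the gas phase, energies are told in electronic energy and a barrier is measured from the separated molecules, save where something else is named.

The whole step comes to a reaction energy of -93.3 kcal/mol at ωB97M-V/def2-TZVP//B3LYP-D3(BJ)/def2-SVP in the gas phase, in electronic energy, between the separate, relaxed molecules of the two sides.

For the saddle point, the calculation gives a barrier of 2.0 kcal/mol at ωB97M-V/def2-TZVP//B3LYP-D3(BJ)/def2-SVP in the gas phase, in electronic energy, above the complex of the two partners.

Next comes a barrier of -3.8 kcal/mol at ωB97M-V/def2-TZVP//B3LYP-D3(BJ)/def2-SVP in the gas phase, in electronic energy, above the separated molecules.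

The blind forecast of 12.0 kcal/mol for the barrier in electronic energy above the separated molecules at ωB97M-V/def2-TZVP//B3LYP-D3(BJ)/def2-SVP in the gas phase was 15.8 kcal/mol too high.

The minus sign means that the saddle point lies below the separated molecules, which first bind to a complex 5.8 kcal/mol below them.

Bending the two partners into shape has a cost, and the electronic distortion energy of partner B at B3LYP-D3(BJ)/def2-SVP in the gas phase, 4.7 kcal/mol, is larger than that of partner A, 2.4 kcal/mol. Opposite that cost stands an electronic interaction energy of -13.3 kcal/mol between the two distorted partners at the transition state at B3LYP-D3(BJ)/def2-SVP in the gas phase.

Now the geometry. The path runs in one stage, and the saddle point has a single imaginary frequency of 170i cm-1. Of the stretching of the two forming bonds in the imaginary mode, C1-C2 makes up 73%.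

Take the forming bonds one at a time. The optimised structure has C4-C8 at 2.71 Å at the transition state, and the forecast of 2.45 Å for C4-C8 was 0.26 Å too short. Its partner bond in the new ring stands with C1-C2 at 2.54 Å; the forecast of 2.15 Å for C1-C2 was 0.39 Å too short. The two new bonds end up as C4-C8 at 1.53 Å at the product end of the path and C1-C2 at 1.52 Å.

Then the electronic side of the same structure. The charges are IAO charges and the bond orders are of Wiberg's kind, in the IAO basis, at B3LYP-D3(BJ)/def2-SVP. The forming bonds show a C4-C8 bond order of 0.12 at the transition state and a C1-C2 bond order of 0.17. The bonds that the partners bring in show a C4-N3 bond order of 1.37, a C8-C2 bond order of 2.55 and a C1-N3 bond order of 1.33.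

C4-C8 has covered 11% of the way to its product bond order, and C1-C2 has covered 15% of the way to its product bond order. At the transition state, C1-C2 and C4-C8 are about equally far along, with a synchronicity of 0.85 at the transition state. On average the two forming bonds stand at 13% of their change in bond order at the transition state.

On where the saddle point sits along the path, the blind forecast that the transition state would be early holds: the transition state is early.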